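Groups at the reacting atoms first, as drawn: `C=CC[N+:8](=[CH2:9])[O-:5].COB(OC)[CH:3]=[CH2:2]>>C=CC[N:8]1[CH2:9][CH2:2][C@H:3](B(OC)OC)[O:5]1`. C3 carries the dimethoxyboryl group and C2 is a bare methylene end. On the other partner C9 is a methylene end as well, bonded to N8, and N8 also holds O5 and an allyl group.

As drawn, from left to right, this step is a 1,3-dipolar cycloaddition of a nitrone to an alkene.

C9-C2 and O5-C3 are the new bonds, and the product has a five-membered ring made of N8, C9, C2, C3 and O5. The forecaster reasoned that the bare C9 end would leave the nitrone small and reactive, and that this should keep the barrier down. The forecaster argued that trading two pi bonds for two sigma bonds would send the step downhill in electronic energy.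

Here the level is ωB97M-V/def2-TZVP//B3LYP-D3(BJ)/def2-SVP in the gas phase, energies are told in electronic energy and a barrier is measured from the separated molecules, save where something else is named. The climb to the saddle point comes to a barrier of 5.8 kcal/mol at ωB97M-V/def2-TZVP//B3LYP-D3(BJ)/def2-SVP in the gas phase, in electronic energy, above the separated molecules. For this height, the blind forecast of 11.0 kcal/mol for the barrier in electronic energy above the separated molecules at ωB97M-V/def2-TZVP//B3LYP-D3(BJ)/def2-SVP in the gas phase lies 5.2 kcal/mol over the calculated value.

Now the kinds of energy, one at a time. Zero-point energy is the vibrational energy that a molecule keeps even at absolute zero. Counting it, the calculation has a barrier of 7.6 kcal/mol at ωB97M-V/def2-TZVP//B3LYP-D3(BJ)/def2-SVP in the gas phase, in electronic energy with zero-point energy, above the separated molecules. Going from electronic energy to electronic energy with zero-point energy at B3LYP-D3(BJ)/def2-SVP in the gas phase raises the barrier, counted from the separated molecules, by 1.8 kcal/mol. Enthalpy comes next, with a barrier of 6.8 kcal/mol at ωB97M-V/def2-TZVP//B3LYP-D3(BJ)/def2-SVP in the gas phase, in enthalpy, above the separated molecules. Going from electronic energy to enthalpy at B3LYP-D3(BJ)/def2-SVP in the gas phase moves the barrier, counted from the separated molecules, by 1.0 kcal/mol: the two values count as about the same.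

Then free energy, where the harmonic treatment gives a barrier of 21.1 kcal/mol at ωB97M-V/def2-TZVP//B3LYP-D3(BJ)/def2-SVP in the gas phase, in free energy (harmonic, 1 atm), above the separated molecules. Going from electronic energy to free energy (harmonic, 1 atm) at B3LYP-D3(BJ)/def2-SVP in the gas phase raises the barrier, counted from the separated molecules, by 15.3 kcal/mol. Treating the low modes after Grimme gives a barrier of 21.7 kcal/mol at ωB97M-V/def2-TZVP//B3LYP-D3(BJ)/def2-SVP in the gas phase, in free energy (low modes after Grimme, 1 atm), above the separated molecules. Changing the standard state brings a barrier of 19.2 kcal/mol at ωB97M-V/def2-TZVP//B3LYP-D3(BJ)/def2-SVP in the gas phase, in free energy (harmonic, 1 M), above the separated molecules. Going from electronic energy to free energy (harmonic, 1 M) at B3LYP-D3(BJ)/def2-SVP in the gas phase raises the barrier, counted from the separated molecules, by 13.4 kcal/mol. With the low modes after Grimme at that same standard state, the saddle point stands at a barrier of 19.9 kcal/mol at ωB97M-V/def2-TZVP//B3LYP-D3(BJ)/def2-SVP in the gas phase, in free energy (low modes after Grimme, 1 M), above the separated molecules.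

Next, the starting point of the count. The other zero is the complex of the two partners. Counted from there, the saddle point stands at a barrier of 14.1 kcal/mol at ωB97M-V/def2-TZVP//B3LYP-D3(BJ)/def2-SVP in the gas phase, in electronic energy, above the complex of the two partners. The same zero in free energy gives a barrier of 16.8 kcal/mol at ωB97M-V/def2-TZVP//B3LYP-D3(BJ)/def2-SVP in the gas phase, in free energy (harmonic, 1 M), above the complex of the two partners. How far apart do the two zeros lie? Counted from the complex of the two partners the barrier in electronic energy at B3LYP-D3(BJ)/def2-SVP in the gas phase is 11.0 kcal/mol higher than counted from the separated molecules. The depth of the complex is no sharp number here: in a double-zeta basis close partners borrow each other's basis functions, and that lowers both the complex and the transition state by a few kcal/mol against the separated molecules.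

Last comes where the step leads. The step has a -34.0 kcal/mol reaction energy at ωB97M-V/def2-TZVP//B3LYP-D3(BJ)/def2-SVP in the gas phase, in electronic energy, between the separate, relaxed molecules of the two sides. The blind forecast of -34.0 kcal/mol for the reaction energy in electronic energy between the separate, relaxed molecules of the two sides at ωB97M-V/def2-TZVP//B3LYP-D3(BJ)/def2-SVP in the gas phase is exactly the calculated value and counts as a hit. The path shows a -24.6 kcal/mol reaction energy at ωB97M-V/def2-TZVP//B3LYP-D3(BJ)/def2-SVP in the gas phase, in electronic energy, between the minima at the two ends of the path. The geometry level gives a -19.2 kcal/mol reaction energy at B3LYP-D3(BJ)/def2-SVP in the gas phase, in electronic energy, between the minima at the two ends of the path.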